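In the reaction `C[C:3](=[CH2:5])/[CH:8]=[CH:7]\[CH:2]=[CH:1]/[CH2:6]c1ccccc1>>C/[C:3]([CH3:5])=[CH:8]/[CH:7]=[CH:2]\[CH:1]=[CH:6]\c1ccccc1`, a phenyl ring sits on C6, a saturated carbon that also bears H6 and a second hydrogen, and a methyl group sits on C3, next to the terminal methylene carbon C5. The step drawn here, read from left to right, is a [1,7]-sigmatropic hydrogen shift. The reactant is an open-chain hydrocarbon with three conjugated carbon-carbon double bonds: C3-C5 at one end, then C7-C8 and C1-C2, linked by the single bonds C3-C8 and C2-C7. Both C7-C8 and C1-C2 are drawn cis. The single bond C1-C6 joins this triene to the saturated carbon. Its backbone runs C6, C1, C2, C7, C8, C3, C5, a line of seven carbons with H6 on one terminal carbon. The H6-C6 bond breaks and the H6-C5 bond forms, so H6 passes from one end of the line to the other. The carbon skeleton stays intact, and every other change is one of bond order. C3-C5, C7-C8 and C1-C2 each drop to a single bond. C3-C8, C2-C7 and C1-C6 each rise to a double bond. In the product, C5 is a methyl carbon, so C3 bears two methyl groups. C6 keeps the phenyl ring and one hydrogen and is now a double-bond carbon, which places the phenyl ring directly on the new triene. The new C2-C7 double bond is drawn cis, and the new C1-C6 double bond is drawn trans. On geometries from B3LYP-D3(BJ)/def2-SVP throughout: electronic energies in the gas phase, with barriers from the reactant at its lowest located minimum. -2.1 kcal/mol: by so much this step's barrier moves from B3LYP/def2-SVP, 18.4 kcal/mol, to B3LYP-D3(BJ)/def2-SVP, 16.3 kcal/mol. That move has a median of -2.3 kcal/mol in its class (151 steps computed alike) and runs from -5.0 kcal/mol to -0.9 kcal/mol in eight of ten: this step lies inside that span. For a next step of this class computed alike: add the class's median to the barrier at B3LYP/def2-SVP and allow for 2.7 kcal/mol: so near the sum came to the barrier at B3LYP-D3(BJ)/def2-SVP in eight of ten or more of these steps. This step's own sum, 16.1 kcal/mol, misses its barrier at B3LYP-D3(BJ)/def2-SVP by 0.2 kcal/mol: within the allowance.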